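`c1cc([C:7]([CH:5]=[C:1]=[O:3])=[O:6])co1.CS(=O)(=O)/[N:9]=[CH:10]/C>>CS(=O)(=O)[N:9]1[C:1](=[O:3])[CH:5]=[C:7](c2ccoc2)[O:6][C@H:10]1C`

`Br[C:7]([CH:5]=[C:1]=[O:3])=[O:6].CS(=O)(=O)/[N:9]=[CH:10]/C>>CS(=O)(=O)[N:9]1[C:1](=[O:3])[CH:5]=[C:7](Br)[O:6][C@H:10]1C`

One class holds both reactions shown: taken from left to right as drawn, either one is a [4+2] cycloaddition of an alpha-oxoketene with an imine to a 2,3-dihydro-1,3-oxazin-4-one.

The bromo member has a bromine atom on C7 where the 3-furyl member has a furan ring, bound to C7 through a ring carbon; nothing else separates the two drawings. On the left-hand side of each reaction stand two molecules. One is the ketene built on the chain O3, C1, C5, C7, O6: C1 is double-bonded to O3 and to C5, and C5 is singly bonded to C7, which carries O6 as a carbonyl oxygen and also carries the varied group. The other is the imine common to both members, with C10 double-bonded to N9, a methyl group on C10 and a methanesulfonyl group on N9. On the right-hand side stands one molecule, with a six-membered ring that holds one nitrogen atom and one ring oxygen atom. It has two bonds that the left-hand side lacks, O6-C10 and C1-N9, and these close the ring. O6-C7, C5-C1 and C10-N9 each drop to a single bond, and none of them is gone. C7-C5 rises to a double bond. The varied group stands on C7 on both sides, so it sits on an atom whose bonds change, and that atom is next to O6, one end of the new O6-C10 bond. On the right-hand side C7 is the ring carbon between O6 and C5.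

The structures of reactants and products were optimised once, at B3LYP-D3(BJ)/def2-SVP, and their harmonic frequencies come from that level too; a difference of 1.0 kcal/mol or less is too close to call; above that, the lower reaction energy is the more negative or less positive one; both reaction energies are defined alike: the difference between the separate, relaxed molecules of the two sides, with the left-hand side subtracted; neither the level nor the medium changes: each number is a reaction energy at B3LYP-D3(BJ)/def2-SVP in the gas phase; in the free energies the temperature is 298.15 K and each molecule is an ideal gas at 1 atm; where two molecules become one, the free motion of two is traded for vibration in one, and the entropy so lost puts the reaction energy in free energy above the electronic one.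

Taken in electronic energy, the reaction energy is -40.4 kcal/mol in the 3-furyl member's case and -27.3 kcal/mol in the bromo member's, so that the 3-furyl member lies 13.1 kcal/mol lower.

For the reaction energy in free energy the calculation returns -20.2 kcal/mol for the 3-furyl member and -7.5 kcal/mol for the bromo member; the 3-furyl member's reaction energy is the lower of the two, by 12.7 kcal/mol.

The difference, the bromo member's reaction energy less the 3-furyl member's, is itself a reaction energy: that of a formal exchange, the bromo member's reaction run forwards and the 3-furyl member's run backwards.

As the kind of energy changes, the 3-furyl member's reaction energy shifts by +20.2 kcal/mol, the bromo member's by +19.8 kcal/mol; the difference reads +13.1 kcal/mol in electronic energy and +12.7 kcal/mol in free energy and so changes by 0.4 kcal/mol.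

For this class the count runs over 40 pairs, which draw on 35 reactions: signs aside, the median is 20.2 kcal/mol for a reaction energy's shift and 0.4 kcal/mol for a difference's change, and 1.0 kcal/mol bounds the change in eight pairs out of ten; a lower member is named in electronic energy in 29 pairs; in free energy that member stays lower in 26, gives way in none, and the call is too close in 3; this pair is part of that count.

If the pair is a new one of this class, the difference in electronic energy is kept as the estimate in free energy, with 1.0 kcal/mol either way covering eight cases out of ten; the ranking is kept in 26 of 29 ranked pairs; single reaction energies are shifted at least twice as much, 20.2 kcal/mol against 0.4 kcal/mol in the median; agreement between the two settings is counted; the accuracy of the harmonic treatment is a separate matter.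

This pair's own difference changes by 0.4 kcal/mol between the two settings, within the rule's 1.0 kcal/mol; the 3-furyl member stays the lower member, in electronic energy and in free energy.

How often such an estimate holds was counted on some computed cases of the class; for further cases it may hold less often.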